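`COC(=O)[CH:8]=[N+:4]=[N-:1].C/[N:3]=[CH:5]/CC(F)F`

Start with the ring of five reacting atoms at the saddle point of this step, C8, N4, N1, N3 and C5, and keep your eye on those atoms while you read the reaction as drawn: `COC(=O)[CH:8]=[N+:4]=[N-:1].C/[N:3]=[CH:5]/CC(F)F>>COC(=O)[C@@H:8]1[N:4]=[N:1][N:3](C)[C@@H:5]1CC(F)F`. The step drawn here, read from left to right, is a 1,3-dipolar cycloaddition of a diazo compound to an imine.

What are the two molecules? On the left you have `COC(=O)[CH:8]=[N+:4]=[N-:1]`, the diazo compound. Its chain of three atoms runs C8, N4, N1, drawn with two double bonds, a formal plus charge on N4 and a formal minus charge on N1. What does C8 carry? It carries one hydrogen and a methyl ester group, joined through the carbonyl carbon. The other molecule is `C/[N:3]=[CH:5]/CC(F)F`, the imine, with a double bond between N3 and C5. What sits on these two atoms? N3 bears a methyl group. C5 bears one hydrogen and a methylene group, and the next carbon along that chain carries two fluorine atoms and a hydrogen. You will notice that those fluorine atoms stand on no reacting atom.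

Now the bonds. Which new ones must appear? There are two of them: C8-C5 forms between the carbon of the diazo compound and the carbon of the imine, and N1-N3 forms between the terminal nitrogen and the imine nitrogen. The C8-N4 bond drops to a single bond. The C5-N3 bond drops to a single bond as well. And what about N4-N1? You see it drawn as a double bond on the left and again on the right, while the formal charges on N4 and N1 are gone from the right-hand side. No atom leaves: every atom of both molecules ends up in the one product, `COC(=O)[C@@H]1N=NN(C)[C@@H]1CC(F)F`.

Read that product round its ring of five atoms: C8, N4, N1, N3, C5, and back to C8. C8 keeps its hydrogen and its ester group, N3 keeps its methyl group, and C5 keeps its hydrogen and its fluorinated chain. C8 and C5 are both drawn as stereocentres, each with four different neighbours. In the transition state of this step, the ester's carbonyl group is s-trans to the reacting C8-N4 double bond. From that saddle point, a path was followed down to both ends.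

A bond's progress is the share made of its change in Wiberg bond order from end to end of the path; the energies, electronic, in the gas phase, at B3LYP-D3(BJ)/def2-SVP, count from the complex of the two partners. 25.8 kcal/mol up to the saddle point, -10.0 kcal/mol from end to end of the path. The saddle point in numbers: C8-C5 2.07 Å (bond order 0.46) and N1-N3 2.10 Å (bond order 0.37). There the two forming bonds have come 40% of their way on the mean; in its class, 53 steps computed alike, the median is 37% and eight of ten lie between 33% and 41%: this step lies at the upper edge of that span, within a point of its end. Halved at the median of their reaction energies, -14.6 kcal/mol, these steps show a median of 34% at the saddle points of the more downhill half and of 40% in the other half: in this class the bonds have come less far at the saddle points of the more downhill steps; this step is of the less downhill half. Three classes, computed alike and ordered by their median reaction energies, each with that median and, behind it, the median of how far the bonds have come at its saddle points: a 1,3-dipolar cycloaddition of a nitrile ylide to an imine, 31 steps: -57.1 kcal/mol, 26%; this step's class, 53 steps: -14.6 kcal/mol, 37%; a four-electron ring opening of a 1-azetine, 330 steps: -6.0 kcal/mol, 47%. Over the steps of this step's class the bond in C8-C5's place is the further along at the saddle point in 60 of every 100, the one in N1-N3's place in 0; in 40 the two are level or no call can be made; for this step no call can be made. Within 4 points of the median of this step's class: there lie eight of ten or more of its steps, and so much a next step of the class has to allow for; less far the more downhill that next step is.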